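`Fc1ccc([N:6]=[N+:1]=[N-:9])cc1.CO/[CH:7]=[CH:4]/C`

In the azide, N6 carries a phenyl ring with a fluorine atom para to it, and the central nitrogen N1 links N6 to the terminal nitrogen N9. In the alkene, C7 bears a methoxy group and C4 bears a methyl group, and each of these two carbons also carries one hydrogen. The reaction as drawn is `Fc1ccc([N:6]=[N+:1]=[N-:9])cc1.CO/[CH:7]=[CH:4]/C>>CO[C@@H:7]1[N:9]=[N:1][N:6](c2ccc(F)cc2)[C@H:4]1C`. As drawn, from left to right, this step is a 1,3-dipolar cycloaddition of an azide to an alkene. Comparing the two sides, N6-C4 and N9-C7 are the new bonds, so the product holds a ring closed through C7, N9, N1, N6 and C4. In the same step, C4-C7 drops to a single bond and N6-N1 drops to a single bond. The methoxy-bearing carbon ends up bonded to N9, and the methyl-bearing carbon ends up bonded to the aryl-bearing nitrogen N6. At the saddle point, the reacting atoms form a ring of five atoms.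

The saddle point and the minima on both sides were optimised at B3LYP-D3(BJ)/def2-SVP, and every other level named below is a single point on those geometries. What does this step cost on the way to the saddle point, and what number does each level assign to that cost? Here the level is B3LYP-D3(BJ)/def2-SVP in the gas phase, energies are told in electronic energy and a barrier is measured from the separated molecules, save where something else is named. The calculation assigns the optimised saddle point a 15.9 kcal/mol barrier at B3LYP-D3(BJ)/def2-SVP in the gas phase, in electronic energy, above the separated molecules. One of the single points yields a 23.4 kcal/mol barrier at B3LYP/def2-SVP//B3LYP-D3(BJ)/def2-SVP in the gas phase, in electronic energy, above the separated molecules. The other single point gives a 25.4 kcal/mol barrier at M06-2X/def2-TZVP//B3LYP-D3(BJ)/def2-SVP in the gas phase, in electronic energy, above the separated molecules.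

Now the reaction energies, taken in the same order. The optimised minima carry a -27.2 kcal/mol reaction energy at B3LYP-D3(BJ)/def2-SVP in the gas phase, in electronic energy, between the separate, relaxed molecules of the two sides. The first single point assigns them a -20.1 kcal/mol reaction energy at B3LYP/def2-SVP//B3LYP-D3(BJ)/def2-SVP in the gas phase, in electronic energy, between the separate, relaxed molecules of the two sides. The second single point assigns them a -27.0 kcal/mol reaction energy at M06-2X/def2-TZVP//B3LYP-D3(BJ)/def2-SVP in the gas phase, in electronic energy, between the separate, relaxed molecules of the two sides.

How far does each single-point barrier stand from the barrier at the level of the geometry? For the first of the two, in electronic energy in the gas phase, the change from B3LYP-D3(BJ)/def2-SVP to B3LYP/def2-SVP//B3LYP-D3(BJ)/def2-SVP raises the barrier, counted from the separated molecules, by 7.5 kcal/mol. For the second, in electronic energy in the gas phase, the change from B3LYP-D3(BJ)/def2-SVP to M06-2X/def2-TZVP//B3LYP-D3(BJ)/def2-SVP raises the barrier, counted from the separated molecules, by 9.5 kcal/mol.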